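What changes in this ring, atom by atom, when the step is read from left to right?

Take the drawing first, and the groups at and beside the reacting atoms: `O=[S:4]1(=O)[CH2:5][C:8](Cl)=[C:9](OC(F)(F)F)[CH2:1]1>>O=[S:4]=O.FC(F)(F)O[C:9]([C:8](Cl)=[CH2:5])=[CH2:1]`. Sulfur S4 carries two doubly bonded oxygens and has two carbon neighbours, the methylene carbons C5 and C1. Beside C5 stands C8, which bears a chlorine atom, and beside C1 stands C9, which bears a trifluoromethoxy group through its oxygen. The step drawn here, read from left to right, is a cheletropic loss of sulfur dioxide from a 3-sulfolene to a diene. The left side is one molecule, `O=[S:4]1(=O)[CH2:5][C:8](Cl)=[C:9](OC(F)(F)F)[CH2:1]1`, with a five-membered ring of one sulfur and four carbons. The right side holds two separate molecules, and every atom of the reactant appears in one of them. C5-S4 breaks, and C1-S4 breaks. Sulfur keeps its two oxygens and stands alone as sulfur dioxide, `O=S=O`. The four carbons form the open-chain diene `FC(F)(F)O[C:9]([C:8](Cl)=[CH2:5])=[CH2:1]`, whose inner carbons are C8 and C9 and whose methylene ends are C5 and C1. C5-C8 rises to a double bond. C9-C1 rises to a double bond. C8-C9, the double bond of the ring, drops to a single bond. No two atoms that stand apart in the reactant are bonded in the products.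

The energies are electronic, in the gas phase; the geometries come from B3LYP-D3(BJ)/def2-SVP and stay the same at both levels; a reaction energy is the difference between the separate, relaxed molecules of the two sides. The reaction energy of this step is -3.3 kcal/mol at B3LYP/def2-SVP, 3.0 kcal/mol at B3LYP-D3(BJ)/def2-SVP; that is a shift of +6.3 kcal/mol; so the reaction energy changes sign with the level. In this class, with 493 steps counted, the median shift is +7.6 kcal/mol, with eight of ten between +6.3 kcal/mol and +10.1 kcal/mol; this step, one of those counted, lies at the lower end of that span. Given a further step of the class, add 7.6 kcal/mol to its reaction energy at B3LYP/def2-SVP to estimate the one at B3LYP-D3(BJ)/def2-SVP, allowing 2.5 kcal/mol (how far the span above reaches from its median); the margin is on the shift between the two levels alone, not on how accurate either level is. This step by the rule: -3.3 kcal/mol plus 7.6 kcal/mol comes to 4.3 kcal/mol; the calculation at B3LYP-D3(BJ)/def2-SVP has 3.0 kcal/mol; 1.3 kcal/mol apart, inside the margin. Oxidised sulfur needs a larger basis than def2-SVP. For steps of this kind the more reliable ωB97M-V/def2-TZVP puts the reaction energy about 9 kcal/mol higher than B3LYP-D3(BJ)/def2-SVP does, which would make it about +12 kcal/mol for this step.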